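Put `CC(=O)O/[CH:3]=[CH:2]/[CH:5]=[CH:1]/C` and `O=C(C(F)(F)F)[CH:8]=[CH2:7]` in one flask and there are four ways for them to join, all starting from the same two molecules. As a synthetic chemist, I want those four sorted out by structure. The diene carries a methyl group on C1 and an acetoxy group on C3. The partner offers its two alkene carbons, C7 and C8, and the trifluoromethyl ketone sits on C8.

Every way shares the same outline: two new carbon-carbon bonds form and close a ring of six atoms. C5-C2 rises to a double bond. C1-C5 drops to a single bond, C2-C3 drops to a single bond, and the alkene bond of the partner drops to a single bond as well.

The fork has two parts. One is the pairing of the atoms. On paths 1 and 2, C1-C7 forms and C3-C8 forms, which places the ketone-bearing carbon next to the acetoxy-bearing carbon in the ring. On paths 3 and 4, C1-C8 forms and C3-C7 forms, which places the ketone-bearing carbon next to the methyl-bearing carbon. The other part is the name of the approach: paths 1 and 3 are endo, paths 2 and 4 are exo. In all four transition states the reacting atoms form a ring of six atoms, and the diene is s-cis. The products are `CC(=O)O[C@@H]1C=C[C@H](C)C[C@H]1C(=O)C(F)(F)F` from path 2, `CC(=O)O[C@H]1C=C[C@@H](C)[C@H](C(=O)C(F)(F)F)C1` from path 4, `CC(=O)O[C@@H]1C=C[C@H](C)[C@H](C(=O)C(F)(F)F)C1` from path 3 and `CC(=O)O[C@H]1C=C[C@@H](C)C[C@H]1C(=O)C(F)(F)F` from path 1.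

Two questions are open. How far has each new bond come at each transition state? And how high is each barrier, counted from the same start?

For tracking the new bonds, by bond order is meant the Wiberg bond order in the IAO basis, at B3LYP-D3(BJ)/def2-SVP.

Take the exo closure of the first pairing. The saddle point of path 2 shows lengths of 2.04 Å for C1-C7 and 2.61 Å for C3-C8 at the transition state of path 2. C1-C7 has covered 46% of the way to its product bond order, and C3-C8 has covered 19% of the way to its product bond order.

Now the exo closure of the second pairing. Path 4 has lengths of 2.72 Å for C1-C8 and 1.98 Å for C3-C7 at the transition state of path 4. C1-C8 has covered 18% of the way to its product bond order, and C3-C7 has covered 50% of the way to its product bond order.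

The endo closure of that same pairing is path 3, with lengths of 2.66 Å for C1-C8 and 1.99 Å for C3-C7 at the transition state of path 3. C1-C8 has covered 18% of the way to its product bond order, and C3-C7 has covered 49% of the way to its product bond order.

That leaves the endo closure of the first pairing. Path 1 has lengths of 2.03 Å for C1-C7 and 2.64 Å for C3-C8 at the transition state of path 1. C1-C7 has covered 48% of the way to its product bond order, and C3-C8 has covered 16% of the way to its product bond order.

Now for the heights. Barriers are counted from the separated molecules; unless something else is named they are given in electronic energy, in the gas phase, at ωB97M-V/def2-TZVP//B3LYP-D3(BJ)/def2-SVP. Set out for the four closures, in rising order of the barrier in electronic energy above the separated molecules at ωB97M-V/def2-TZVP//B3LYP-D3(BJ)/def2-SVP in the gas phase: path 1, 8.6 kcal/mol; path 3, 10.7 kcal/mol; path 2, 14.0 kcal/mol; path 4, 15.8 kcal/mol.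

Between the two endo closures, path 1 is favoured over path 3, of the paths computed. The barrier in electronic energy above the separated molecules at ωB97M-V/def2-TZVP//B3LYP-D3(BJ)/def2-SVP in the gas phase of path 1 lies 2.1 kcal/mol below that of path 3. Against the exo closure of the same pairing, the barrier in electronic energy above the separated molecules at ωB97M-V/def2-TZVP//B3LYP-D3(BJ)/def2-SVP in the gas phase of path 2 lies 5.4 kcal/mol above that of path 1. Across the pairings, the barrier in electronic energy above the separated molecules at ωB97M-V/def2-TZVP//B3LYP-D3(BJ)/def2-SVP in the gas phase of path 4 lies 7.2 kcal/mol above that of path 1.

How do the two new bonds stand within each saddle point? The transition state is early in all four paths. In the first pairing, C1-C7 is further along than C3-C8 at the transition state of path 1, and at the transition state of path 2, C3-C8 is less advanced than C1-C7. In the second pairing, at the transition state of path 3, C1-C8 is less advanced than C3-C7, and at the transition state of path 4, C1-C8 is less advanced than C3-C7.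

A second view of the same saddle points comes from the method used for the structures, with a 0.4 kcal/mol barrier in electronic energy above the separated molecules at B3LYP-D3(BJ)/def2-SVP in the gas phase on path 1 and a 3.1 kcal/mol barrier in electronic energy above the separated molecules at B3LYP-D3(BJ)/def2-SVP in the gas phase on path 3. Beside them stand a 5.2 kcal/mol barrier in electronic energy above the separated molecules at B3LYP-D3(BJ)/def2-SVP in the gas phase on path 2 and a 7.5 kcal/mol barrier in electronic energy above the separated molecules at B3LYP-D3(BJ)/def2-SVP in the gas phase on path 4.

Each closure ends in its own product. The exo closure of the first pairing comes with a reaction energy on path 2 of -45.5 kcal/mol in electronic energy between the separate, relaxed molecules of the two sides at ωB97M-V/def2-TZVP//B3LYP-D3(BJ)/def2-SVP in the gas phase. Its counterpart in the second pairing comes with a reaction energy on path 4 of -47.0 kcal/mol in electronic energy between the separate, relaxed molecules of the two sides at ωB97M-V/def2-TZVP//B3LYP-D3(BJ)/def2-SVP in the gas phase. The two endo closures come with a reaction energy on path 3 of -44.6 kcal/mol in electronic energy between the separate, relaxed molecules of the two sides at ωB97M-V/def2-TZVP//B3LYP-D3(BJ)/def2-SVP in the gas phase and a reaction energy on path 1 of -46.3 kcal/mol in electronic energy between the separate, relaxed molecules of the two sides at ωB97M-V/def2-TZVP//B3LYP-D3(BJ)/def2-SVP in the gas phase.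

Does the reaction energy go along with the barrier here?

Among the four paths, in two of the three pairs that differ in both, the lower barrier in electronic energy above the separated molecules at ωB97M-V/def2-TZVP//B3LYP-D3(BJ)/def2-SVP in the gas phase goes with the higher reaction energy between the separate, relaxed molecules of the two sides, in the other one with the lower: the two do not go one way together; in three further pairs the barrier differs though the reaction energy does not.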